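`C/[N:5]=[C:4](O)/[C:8](N)=[CH:9]/C`

One bond has to be made: C9-N5 forms, and no bond of the open chain breaks outright. In `C/[N:5]=[C:4](O)/[C:8](N)=[CH:9]/C` the imine nitrogen N5 carries a methyl group and is double-bonded to C4, which bears the hydroxyl group. C4 is joined by a single bond to C8, the carbon with the amino group, and C8 is double-bonded to C9, whose other substituents are a methyl group and a hydrogen. The four labelled atoms thus make up a chain with N5 and C9 as its ends. Joining these ends gives `C[N:5]1[C:4](O)=[C:8](N)[CH:9]1C`, a four-membered ring as drawn. The remaining changes can be read off the two structures. C4-N5 drops to a single bond. C8-C9 drops to a single bond. C4-C8 rises to a double bond. At the saddle point the reacting atoms N5, C4, C8 and C9 form a ring of four atoms.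

The saddle point and the minima on both sides of it were optimised at B3LYP-D3(BJ)/def2-SVP in the gas phase; each of the other levels enters as a single point on those geometries. Two questions are open. How high is the barrier of this ring closure? And what does the number become when the level is exchanged while the geometries are kept?

A convention comes before any energy: unless something else is named, an energy here is an electronic energy at B3LYP-D3(BJ)/def2-SVP in the gas phase, and a barrier is counted from the minimum at the reactant end of the path.

The shifts are taken before the barriers. The nearest change of level is to leave out the dispersion correction, and here at B3LYP-D3(BJ)/def2-SVP, in electronic energy, the D3(BJ) dispersion term moves the barrier, counted from the minimum at the reactant end of the path, by 0.0 kcal/mol, which counts as about the same. What does the change to another functional with another basis set do? For the range-separated level, set against B3LYP-D3(BJ)/def2-SVP, ωB97M-V/def2-TZVP//B3LYP-D3(BJ)/def2-SVP moves the barrier, counted from the minimum at the reactant end of the path, by 0.5 kcal/mol, which counts as about the same, both in electronic energy in the gas phase.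

The barriers themselves can now be set side by side: on the geometries optimised at B3LYP-D3(BJ)/def2-SVP, the saddle point's and those of the minima on both sides, the barrier in electronic energy above the minimum at the reactant end of the path in the gas phase comes to 52.3 kcal/mol at B3LYP-D3(BJ)/def2-SVP, 52.3 kcal/mol at B3LYP/def2-SVP, 53.3 kcal/mol at M06-2X/def2-TZVP and 51.8 kcal/mol at ωB97M-V/def2-TZVP.

What is left is the energy of the closed ring relative to the open chain. The geometry's own level yields a reaction energy of 27.5 kcal/mol in electronic energy between the minima at the two ends of the path at B3LYP-D3(BJ)/def2-SVP in the gas phase. Leaving out the dispersion term results in a reaction energy of 27.6 kcal/mol in electronic energy between the minima at the two ends of the path at B3LYP/def2-SVP//B3LYP-D3(BJ)/def2-SVP in the gas phase. The next level in the series has a reaction energy of 24.9 kcal/mol in electronic energy between the minima at the two ends of the path at M06-2X/def2-TZVP//B3LYP-D3(BJ)/def2-SVP in the gas phase. The series ends with a reaction energy of 24.4 kcal/mol in electronic energy between the minima at the two ends of the path at ωB97M-V/def2-TZVP//B3LYP-D3(BJ)/def2-SVP in the gas phase.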